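Notes to self on the ring closure `C[C:3](/[N:6]=[C:2](\C)N)=[CH:9]/N>>C[C:3]1=[N:6][C:2](C)(N)[CH:9]1N`. Reading the reactant `C[C:3](/[N:6]=[C:2](\C)N)=[CH:9]/N` as drawn: a chain of four reacting atoms, C9, C3, N6 and C2. C9 is one end of the chain and carries an amino group and one hydrogen. C3 carries a methyl group. N6 has nothing on it but its two chain neighbours. C2 is the other end of the chain and carries both a methyl group and an amino group. In the product `C[C:3]1=[N:6][C:2](C)(N)[CH:9]1N` the same four atoms make up a ring of four atoms.

What has to happen, bond by bond. C2-C9 forms, and this is the only new bond. C3-C9 drops to a single bond. C3-N6 rises to a double bond. C2-N6 drops to a single bond. Nothing breaks outright, and the reacting atoms at the transition state form a ring of four atoms.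

What would one expect from the structures alone? The forecaster pictured an electrocyclic closure of a four-electron chain through a single transition state. It reasoned that bond making and the shift of the double bonds would go hand in hand, so the path should run in one stage. The forecaster argued that a small ring with a double bond inside it should lie above the open chain in energy, so the transition state should be late. For the height of the barrier, the forecaster thought that the amino group on C9 would push electrons toward the imine end and so ease the closure. It reasoned that the two groups on C2 would take back part of that help. The forecaster weighed this help against the cost of making the small ring to arrive at its barrier.

Now along the path. Conventions to fix at the outset: what follows is electronic energy at B3LYP-D3(BJ)/def2-SVP in the gas phase wherever nothing else is named, with each barrier counted from the minimum at the reactant end of the path; also, the bond orders are of Wiberg's kind, in the IAO basis.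

The thing to watch is the distance between the two chain ends. At the reactant end of the stretch, 2% into the stretch of the path in which the bonds change, the electronic energy at B3LYP-D3(BJ)/def2-SVP in the gas phase stands at 31.2 kcal/mol above the minimum at the reactant end of the path; C2-C9 is 2.58 Å long (bond order 0.08).

Where does the top lie? According to the calculation, the transition state comes at 52% of the stretch of the path in which the bonds change. The climb to that point comes out as a barrier of 47.2 kcal/mol in electronic energy above the minimum at the reactant end of the path at B3LYP-D3(BJ)/def2-SVP in the gas phase. A single-point check on the same geometry gives a barrier of 46.4 kcal/mol in electronic energy above the minimum at the reactant end of the path at ωB97M-V/def2-TZVP//B3LYP-D3(BJ)/def2-SVP in the gas phase. On the height: the blind forecast of 33.0 kcal/mol for the barrier in electronic energy above the minimum at the reactant end of the path at B3LYP-D3(BJ)/def2-SVP in the gas phase came out 14.2 kcal/mol too low. On the position of the top: the blind forecast that the transition state would be late does not hold: judged by how far the bond changes have come, the transition state is central.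

Next, a look at the new bond on the product side of the top. The calculation has it that 74% into the stretch of the path in which the bonds change, the electronic energy at B3LYP-D3(BJ)/def2-SVP in the gas phase stands at 40.9 kcal/mol above the minimum at the reactant end of the path; C2-C9 is 1.92 Å long (bond order 0.68).

Last question for these notes: does the path show any break in how the bonds change? On the shape of the path: the blind forecast that the path would run in one stage holds: along the path the bonds change in one stage.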